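Let us begin with what the forecaster had on the board: the structures, the bonds that change and what was asked, and no number from the calculation. We write the step with labels on the reacting atoms: `COC(=O)[C@@:7]12[C@](C)(S(C)(=O)=O)C[C@@H:9]([CH:3]=[N:1]1)[N:2]=[N:6]2>>COC(=O)[C:7]1=[N:1][CH:3]=[CH:9]C[C@@]1(C)S(C)(=O)=O.[N:2]#[N:6]`. As drawn, from left to right, this step is a retro-Diels-Alder loss of dinitrogen from the bicyclic adduct of an azine and an alkene.

Let us read the left side together. N2 and N6 are joined by a double bond and form a bridge between C9 and C7. C7 carries the ester group and is also bonded to N1. N1 is double-bonded to C3, and C3 is bonded to C9. Going to the right side, C7-N6 and N2-C9 break, and N2 and N6 leave as dinitrogen. C7-N1 rises to a double bond, C9-C3 rises to a double bond, N6-N2 rises to a triple bond, and C3-N1 drops to a single bond.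

The forecaster reasoned that both bonds to the departing nitrogen pair should loosen in one cyclic reorganisation. It reasoned that loosening C7-N6 would build a carbon stabilised by the ester carbonyl and the new carbon-nitrogen double bond. It reasoned that loosening N2-C9 would build allylic-type character through the imine. The forecaster expected C7-N6 to be the longer of the two at the saddle point, with both bonds stretched and still partly bonded. The forecaster judged the driving force large, with dinitrogen leaving and a conjugated ring forming. The forecaster guessed a value for the barrier from the cyclic path and the stabilising groups. The forecaster concluded that the transition state would be central.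

Now the optimised structures, beginning with the bond at the ester carbon. The reactant has a C7-N6 distance of 1.54 Å at the reactant end of the path, and the saddle point has a C7-N6 distance of 1.84 Å at the transition state. The forecast of 2.20 Å for C7-N6 came out 0.36 Å too long. On the C9 side the reactant has an N2-C9 distance of 1.51 Å at the reactant end of the path, and the saddle point has an N2-C9 distance of 1.77 Å at the transition state. The forecast of 2.05 Å for N2-C9 came out 0.28 Å too long. N2-C9 at the transition state, 1.77 Å, is shorter than C7-N6, 1.84 Å.

Let us turn to the bonding, where the charges are IAO charges and the bond orders are of Wiberg's kind, in the IAO basis, at B3LYP-D3(BJ)/def2-SVP. The two breaking bonds show a C7-N6 bond order of 0.57 at the transition state and an N2-C9 bond order of 0.61. The ring bonds show a C7-N1 bond order of 1.24, a C9-C3 bond order of 1.21 and a C3-N1 bond order of 1.60. The nitrogen pair shows an N6-N2 bond order of 2.32. Along the path C7-N6 and N2-C9 change together, and the path has a single stage. C7-N6 and N2-C9 are about equally far along at the transition state, and the saddle point carries a synchronicity of 0.94 at the transition state. C7-N6 has made 37% of its change in bond order at the transition state, and N2-C9 has made 33% of its change in bond order. On average the two breaking bonds stand at 35% of their change in bond order. The blind forecast that the transition state would be central does not hold: the transition state is early.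

That leaves the energy of the whole step and the height of the climb. What follows is electronic energy at ωB97M-V/def2-TZVP on geometries from B3LYP-D3(BJ)/def2-SVP in the gas phase wherever nothing else is named, with each barrier counted from the minimum at the reactant end of the path. For the whole step we write down a reaction energy in electronic energy between the minima at the two ends of the path at ωB97M-V/def2-TZVP//B3LYP-D3(BJ)/def2-SVP in the gas phase that comes to -42.4 kcal/mol. On the geometries optimised at B3LYP-D3(BJ)/def2-SVP, the saddle point's and those of the minima on both sides, the barrier in electronic energy above the minimum at the reactant end of the path in the gas phase comes to 5.1 kcal/mol at B3LYP-D3(BJ)/def2-SVP, 4.7 kcal/mol at B3LYP/6-31G(d), 4.0 kcal/mol at B3LYP-D3(BJ)/def2-TZVP, 9.6 kcal/mol at ωB97X-D/def2-SVP and 8.6 kcal/mol at ωB97M-V/def2-TZVP. The blind forecast of 30.0 kcal/mol for the barrier in electronic energy above the minimum at the reactant end of the path at ωB97M-V/def2-TZVP//B3LYP-D3(BJ)/def2-SVP in the gas phase came out 21.4 kcal/mol too high.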